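A: One saddle point, several numbers: what is "the barrier" of this step?

B: Begin with the drawing: `C[CH:4]=[N+:9]=[N-:3].Clc1ccccc1C[C:7]#[CH:1]>>C[C@@H:4]1[N:9]=[N:3][C:7](Cc2ccccc2Cl)=[CH:1]1`. C4 carries a methyl group and one hydrogen and is bonded to N9, with N3 at the outer end of the diazo group. C1 is the alkyne carbon that carries hydrogen. C7, its neighbour, carries a methylene group leading to a benzene ring, with a chlorine atom on the ring carbon beside the point of attachment. The new bonds are C4-C1 and N3-C7, and they close a five-membered ring of C4, N9, N3, C7 and C1. C4-N9 drops to a single bond, and C1-C7 drops from a triple to a double bond. As drawn, from left to right, this step is a 1,3-dipolar cycloaddition of a diazo compound to an alkyne.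

Two questions are open. How high is the saddle point above the starting molecules? And how much does that height change from one kind of energy to the next?

We need one convention to start from. Unless the sentence names something else, read every energy as electronic energy at ωB97M-V/def2-TZVP on geometries from B3LYP-D3(BJ)/def2-SVP in the gas phase and every barrier as measured from the separated molecules. On that convention the calculation finds a barrier that comes to 14.7 kcal/mol in electronic energy above the separated molecules at ωB97M-V/def2-TZVP//B3LYP-D3(BJ)/def2-SVP in the gas phase.

Now take the vibrations into account, one term at a time. Zero-point energy is the vibrational energy that a molecule keeps even in its lowest vibrational state. With that term included, the step shows a barrier that comes to 15.8 kcal/mol in electronic energy with zero-point energy above the separated molecules at ωB97M-V/def2-TZVP//B3LYP-D3(BJ)/def2-SVP in the gas phase. Compared on the energies of the geometry method, the barrier, counted from the separated molecules, rises by 1.1 kcal/mol when electronic energy with zero-point energy takes the place of electronic energy at B3LYP-D3(BJ)/def2-SVP in the gas phase.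

Enthalpy is the next kind of energy. Here the step has a barrier that comes to 15.3 kcal/mol in enthalpy above the separated molecules at ωB97M-V/def2-TZVP//B3LYP-D3(BJ)/def2-SVP in the gas phase. On the energies of the geometry method, the barrier, counted from the separated molecules, moves by 0.6 kcal/mol when enthalpy takes the place of electronic energy at B3LYP-D3(BJ)/def2-SVP in the gas phase: the two values count as about the same.

Free energy comes next, in the harmonic treatment to begin with. The computed value is a barrier that comes to 27.7 kcal/mol in free energy (harmonic, 1 atm) above the separated molecules at ωB97M-V/def2-TZVP//B3LYP-D3(BJ)/def2-SVP in the gas phase.

What does the treatment of the low modes do to that number? Handled after Grimme, they give a barrier that comes to 28.9 kcal/mol in free energy (low modes after Grimme, 1 atm) above the separated molecules at ωB97M-V/def2-TZVP//B3LYP-D3(BJ)/def2-SVP in the gas phase.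

Then comes the standard state, and each treatment has a second value. The harmonic one gives a barrier that comes to 25.8 kcal/mol in free energy (harmonic, 1 M) above the separated molecules at ωB97M-V/def2-TZVP//B3LYP-D3(BJ)/def2-SVP in the gas phase. The Grimme one gives a barrier that comes to 27.0 kcal/mol in free energy (low modes after Grimme, 1 M) above the separated molecules at ωB97M-V/def2-TZVP//B3LYP-D3(BJ)/def2-SVP in the gas phase. With the energies of the geometry method, the barrier, counted from the separated molecules, rises by 12.3 kcal/mol when free energy (low modes after Grimme, 1 M) takes the place of electronic energy at B3LYP-D3(BJ)/def2-SVP in the gas phase.

That leaves the place where the step leads, the five-membered ring of the product. The step has a reaction energy that comes to -57.6 kcal/mol in electronic energy between the minima at the two ends of the path at ωB97M-V/def2-TZVP//B3LYP-D3(BJ)/def2-SVP in the gas phase. It also has a reaction energy that comes to -52.7 kcal/mol in electronic energy between the minima at the two ends of the path at B3LYP-D3(BJ)/def2-SVP in the gas phase.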